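Which bonds have to be made and which have to change in `N#CC[C:6](CC#N)=[C:4]=O.C[C:2]#[CH:5]>>C[C:2]1=[CH:5][C:6](CC#N)(CC#N)[C:4]1=O`? Read the labels and you have them: C6-C5 forms and C4-C2 forms, so two new carbon-carbon bonds join the two molecules. Two bonds already there change as well. C6-C4 drops to a single bond. C2-C5, a triple bond on the left, stands as a double bond on the right. As drawn, from left to right, this step is a [2+2] cycloaddition of a ketene with an alkyne to a cyclobutenone.

Now take the two molecules one at a time, and keep your eye on what each reacting carbon carries. What is the molecule `N#CC[C:6](=[C:4]=O)CC#N`? It is the ketene. C4 carries the oxygen and is double-bonded both to that oxygen and to C6. C6 carries two cyanomethyl groups, each a methylene carbon with a cyano group on it, and C6 has no hydrogen of its own. And the molecule `[CH:5]#[C:2]C`? It is the alkyne, propyne. Its two triple-bonded carbons differ: C2 bears the methyl group and C5 bears one hydrogen.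

How do the ends pair up? The hydrogen-bearing C5 goes to C6, the carbon with the two cyanomethyl groups. The methyl-bearing C2 goes to C4, the carbon with the oxygen.

What do you get, then? Look at `C[C:2]1=[CH:5][C:6](CC#N)(CC#N)[C:4]1=O`. The product has a four-membered ring, made of carbon atoms alone. Walk round it with me: C2, C5, C6, C4, and back to C2. C4 is now a ketone carbon, its oxygen still on it, and it stands between C6 and C2. C6 is bonded to four carbon atoms: C5, C4 and the two methylene carbons of its cyanomethyl groups. C2 keeps its methyl group, and C5 keeps its hydrogen. The double bond of the ring lies between C2 and C5, with the methyl group on one end and the hydrogen on the other.

Energies are electronic, at B3LYP-D3(BJ)/def2-SVP in the gas phase, counted from the complex of the two partners; how far a bond has come means the share made of its change in Wiberg bond order between the path's two ends. The step has a barrier of 25.3 kcal/mol and a reaction energy of -40.8 kcal/mol. The saddle point in numbers: C6-C5 2.58 Å (bond order 0.24) and C4-C2 1.67 Å (bond order 0.64). On the mean the two forming bonds have come 44% of their way at the saddle point; the 39 steps of its class computed alike show a median of 42%, eight of ten between 29% and 46%: this step lies inside that span. Cut in two at their median reaction energy, -40.0 kcal/mol, these steps part so: the more downhill half has its saddle points at a median of 36%, the other half at 45%: in this class the bonds have come less far at the saddle points of the more downhill steps; this step is of the more downhill half. Beside two other classes computed alike, from the most downhill on, each with its median reaction energy and the median of how far the bonds have come at its saddle points: this step's own class, 39 steps: -40.0 kcal/mol, 42%; 190 steps of the kind a propargyl Claisen-type [3,3]-sigmatropic rearrangement to an allene: -24.2 kcal/mol, 38%; 344 steps of the kind a [1,7]-sigmatropic hydrogen shift: -0.8 kcal/mol, 50%. Of every 100 steps of this step's class 0 have the bond in C6-C5's place further along at the saddle point, 97 the one in C4-C2's place, and in 3 the two are level or no call can be made; in this step C4-C2 is the further along. A next step of this step's class has 13 points to allow for around the class's median: eight of ten or more of its steps keep within that; less far the more downhill that next step is.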